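`[CH2:2]=[CH:4][CH:5]=[CH2:6].CC(C)[CH:8]=[O:1]>>CC(C)[C@H:8]1[CH2:2][CH:4]=[CH:5][CH2:6][O:1]1`

`N#C/[CH:6]=[CH:5]/[CH:4]=[CH2:2].CC(C)[CH:8]=[O:1]>>CC(C)[C@@H:8]1[CH2:2][CH:4]=[CH:5][C@@H:6](C#N)[O:1]1`

The pair shown is made of two reactions of a single class: from left to right as drawn, a hetero-Diels-Alder reaction of a diene with a heterodienophile each time.

One change between the two: C6 bears a hydrogen in the hydrogen member and a cyano group in the cyano member. Left-hand side, each time: two molecules. One is the open-chain diene, with its double bonds at C2-C4 and C5-C6. The other is the heterodienophile, an aldehyde with a C8-O1 double bond and an isopropyl group on C8. Right-hand side, each time: one molecule, a six-membered ring running C8, C2, C4, C5, C6, O1. The bond changes are the same in both members, told once here. C2-C8 forms and C6-O1 forms; these are the two new bonds, and they close the ring. No link between two atoms is gone outright. C2-C4, C5-C6 and C8-O1 each drop to a single bond, and C4-C5 rises to a double bond. Now the group's place. The cyano group stands on C6 on both sides, directly on an atom whose bonds change. On the left C6 is the chain end of the diene; on the right it is the ring carbon bonded to O1.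

The four numbers rest on the structures optimised at B3LYP-D3(BJ)/def2-SVP; neither the kind of energy nor the medium changes: each number is an electronic reaction energy in the gas phase; for both members the reaction energy is taken between the separate, relaxed molecules of the two sides, right-hand side less left-hand side; lower means more negative or less positive, and a lower member is named only where the two differ by more than 1.0 kcal/mol.

The reaction energies at M06-2X/def2-TZVP are -27.3 kcal/mol (the hydrogen member) and -23.0 kcal/mol (the cyano member); the difference comes to 4.3 kcal/mol, and the lower value belongs to the hydrogen member.

Taken at ωB97M-V/def2-TZVP, the reaction energy is -26.7 kcal/mol in the hydrogen member's case and -23.4 kcal/mol in the cyano member's: a difference of 3.3 kcal/mol, and the hydrogen member lies lower.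

Run the cyano member's reaction forwards and the hydrogen member's backwards, on paper: the energy of that exchange is the cyano member's reaction energy less the hydrogen member's.

The step from M06-2X/def2-TZVP to ωB97M-V/def2-TZVP changes the reaction energy of the hydrogen member by +0.6 kcal/mol and that of the cyano member by -0.4 kcal/mol; the difference was +4.3 kcal/mol and becomes +3.3 kcal/mol: a change of 1.0 kcal/mol.

From 530 reactions of this class 527 pairs were formed and counted: this change of level shifts a reaction energy by 0.7 kcal/mol and the difference within a pair by 0.2 kcal/mol, median sizes; in eight pairs out of ten the difference changes by at most 0.5 kcal/mol; 373 pairs can be ranked at M06-2X/def2-TZVP, and at ωB97M-V/def2-TZVP the ranking is unchanged in 354, reversed in none and lost, as too close, in 19; this pair was itself counted.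

If the pair is a new one of this class, carry the difference at M06-2X/def2-TZVP over unchanged; eight times out of ten the difference at ωB97M-V/def2-TZVP lies within 0.5 kcal/mol of that; of the 373 ranked pairs the ranking survives in 354; one reaction energy alone shifts by 0.7 kcal/mol in the median, at least double the 0.2 kcal/mol of a difference; whether either level is right in itself, these counts do not say.

Held against that rule, this pair's difference changes by 1.0 kcal/mol, outside the rule's 0.5 kcal/mol; the hydrogen member stays the lower member, at M06-2X/def2-TZVP and at ωB97M-V/def2-TZVP.

How often such an estimate holds was counted on some computed cases of the class; for further cases it may hold less often.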